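`COC(=O)[C@]1(OC(C)=O)C[C@@H:6]2[CH:9]=[CH:1][C@H:4]1[C:2](=O)[O:7]2`

C4 carries the lactone carbonyl carbon C2 and stands next to a quaternary ring carbon that bears a methyl ester and an acetoxy group, while C6 carries the lactone oxygen O7 and stands next to a methylene group, as the reaction `COC(=O)[C@]1(OC(C)=O)C[C@@H:6]2[CH:9]=[CH:1][C@H:4]1[C:2](=O)[O:7]2>>O=[C:2]=[O:7].COC(=O)[C@]1(OC(C)=O)C[CH:6]=[CH:9][CH:1]=[CH:4]1` shows. C4 and C6 are the bridgeheads of a bicyclic framework, joined by three bridges of two atoms each: C1 and C9 with the double bond between them, C2 and O7 of the lactone, and the quaternary carbon with the methylene carbon. Any two of these bridges close a six-membered ring with the bridgeheads. One such ring runs C4, C1, C9, C6, O7, C2 and back to C4, and each of its six bonds appears changed on the right of the arrow. Two of them break: C4-C2 and C6-O7. This releases C2 and O7 as `O=[C:2]=[O:7]`, with the carbonyl oxygen of C2 as its second oxygen, and O7-C2 rises to a double bond. What remains is the ring of `COC(=O)[C@@]1(OC(C)=O)[CH:4]=[CH:1][CH:9]=[CH:6]C1`, in which C4-C1 rises to a double bond, C9-C6 rises to a double bond and C1-C9 drops to a single bond. The four carbons C6, C9, C1 and C4 now form a conjugated diene. The quaternary carbon keeps its ester and acetoxy group and stands next to C4 in this ring, and the methylene carbon stands next to C6. How high is the barrier that separates the bicyclic lactone from these two products?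

Energies are electronic, at B3LYP-D3(BJ)/def2-SVP; the barrier is counted from the minimum at the reactant end of the path; each number in a solvent rests on single points at the gas-phase geometries and is set against the gas phase; 0.5 kcal/mol or less counts as about the same. For this step the calculation arrives at a barrier of 30.3 kcal/mol in the gas phase. In acetonitrile the conductor-like model lowers the barrier by 1.7 kcal/mol and SMD lowers it by 1.4 kcal/mol. In toluene the conductor-like model lowers the barrier by 0.8 kcal/mol and SMD lowers it by 0.6 kcal/mol. Of the two solvents in the conductor-like model, acetonitrile gives the lower barrier, by 0.9 kcal/mol. By charge is meant the IAO charge. The labelled atoms are C4, C1, C9 and C6 of the carbon skeleton and C2 and O7 of the lactone bridge; at them C4-C2 and C6-O7 break, C4-C1, C9-C6 and O7-C2 rise to double bonds, and C1-C9 drops to a single bond. Signs aside, the labelled atoms bear about as much charge at the transition state as at the reactant end of the path. Take 100 steps computed alike whose labelled atoms bear about as much charge, signs aside, at the transition state: acetonitrile in the conductor-like model lowers the barrier in 47 of them, leaves it about the same in 35 and raises it in 18; this step is among the 47 with the lower barrier; in SMD acetonitrile lowers this step's barrier.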